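`C[C@H:4]1[CH2:2][NH:7][C@@H:8]1N`

A: Start with the ring itself: C4, C2, N7 and C8 are the four atoms of the azetidine `C[C@H:4]1[CH2:2][NH:7][C@@H:8]1N`, and the same four atoms form the ring in which the bonds change. C4 carries a methyl group, C8 an amino group, C2 is a methylene, N7 bears one hydrogen.

B: And the products?

A: The enamine `C/[CH:4]=[CH:8]/N` and the imine `[NH:7]=[CH2:2]`. Going round the ring, the changes alternate. C4-C2 breaks. C8-N7 breaks. C8-C4 rises to a double bond, and C2-N7 rises to a double bond as well.

B: So two ring bonds are given up and the two between them are kept. What I want to know: how high is the top of the path, where along the bond changes does it lie, and is there any stop on the way?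

A: Two conventions, then we walk. On energies: energies are given in electronic energy at B3LYP-D3(BJ)/def2-SVP in the gas phase, unless something else is named, and a barrier is counted from the minimum at the reactant end of the path. And by bond order is meant the Wiberg bond order in the IAO basis.

B: Begin with the stop, then.

A: In the calculation, the path has a single stage.

B: Good. Now take me to a place on the climb where both ring bonds can be looked at side by side. How long are they there, and what is left of their bond orders?

A: Look at the carbon-carbon edge and the carbon-nitrogen edge opposite it: at 49% of the stretch of the path in which the bonds change the electronic energy at B3LYP-D3(BJ)/def2-SVP in the gas phase is 61.6 kcal/mol above the minimum at the reactant end of the path, with C4-C2 at 1.84 Å (bond order 0.68), C8-N7 at 2.28 Å (0.33).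

B: Where does each of the two reach its midpoint of change?

A: For the carbon-nitrogen edge, C8-N7 is half changed at 43% of the stretch of the path in which the bonds change. For the other edge, C4-C2 is half changed at 55% of that stretch.

B: And the saddle point, where is it on the same scale?

A: Computed, the transition state comes at 53% of that stretch. As a verdict on its position, judged by how far the bond changes have come, the transition state is late.

B: Now the height.

A: The top of the path stands as a 63.3 kcal/mol barrier in electronic energy above the minimum at the reactant end of the path at B3LYP-D3(BJ)/def2-SVP in the gas phase.

B: Does a second functional on the same geometries give another figure?

A: The single-point evaluation yields a 65.4 kcal/mol barrier in electronic energy above the minimum at the reactant end of the path at ωB97M-V/def2-TZVP//B3LYP-D3(BJ)/def2-SVP in the gas phase.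

B: Then carry on to the product end. How wide is the gap between the two fragments across the former ring, from C4 to C2 and from C8 to N7, and what bond order still links enamine and imine?

A: At the close of the stretch the two fragments face each other across both opened edges: at 99% of the stretch of the path in which the bonds change the electronic energy at B3LYP-D3(BJ)/def2-SVP in the gas phase is 25.8 kcal/mol above the minimum at the reactant end of the path, with C4-C2 at 2.39 Å (bond order 0.08), C8-N7 at 2.69 Å (0.02).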